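`O=[C:8]1[CH:9]=[C:2](F)[C@@H:6]1F`

Start with what sits around the reacting atoms. The ring holds four carbons: C8, C9, C2 and C6. C8 carries the carbonyl oxygen. Its neighbour C9 has a single hydrogen and a drawn double bond to C2, and C2 has a fluorine. C6 is the one saturated ring carbon: it has a hydrogen and a second fluorine, and it is joined to both C8 and C2.

The step, as drawn: `O=[C:8]1[CH:9]=[C:2](F)[C@@H:6]1F>>O=[C:8]=[CH:9]/[C:2](F)=[CH:6]\F`. The step drawn here, read from left to right, is an electrocyclic ring opening of a cyclobutenone to a vinylketene. Reading across the arrow, C8-C6 breaks and the ring is gone, leaving the four carbons as an open chain. C8-C9 rises to a double bond, C2-C6 rises to a double bond, and C9-C2 drops to a single bond. Both fluorines stay on their carbons, and C6 keeps its hydrogen.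

Note to self on the setup: the saddle point and the minima on both sides were optimised at B3LYP-D3(BJ)/def2-SVP, and every other level here is a single point on those structures. Open questions: how high is the saddle point, how far does that height differ from level to level, and where do the two sides of the step lie relative to each other?

What follows is electronic energy at B3LYP-D3(BJ)/def2-SVP in the gas phase wherever nothing else is named, with each barrier counted from the reactant at its lowest located minimum. For the optimised saddle point the calculation finds a barrier of 29.6 kcal/mol in electronic energy above the reactant at its lowest located minimum at B3LYP-D3(BJ)/def2-SVP in the gas phase. Now the single points, one after another. They begin with a barrier of 33.7 kcal/mol in electronic energy above the reactant at its lowest located minimum at M06-2X/6-31G(d)//B3LYP-D3(BJ)/def2-SVP in the gas phase. Next comes a barrier of 32.7 kcal/mol in electronic energy above the reactant at its lowest located minimum at PBE0-D3(BJ)/def2-SVP//B3LYP-D3(BJ)/def2-SVP in the gas phase. After that stands a barrier of 34.9 kcal/mol in electronic energy above the reactant at its lowest located minimum at ωB97X-D/def2-SVP//B3LYP-D3(BJ)/def2-SVP in the gas phase. The series closes with a barrier of 33.5 kcal/mol in electronic energy above the reactant at its lowest located minimum at ωB97M-V/def2-TZVP//B3LYP-D3(BJ)/def2-SVP in the gas phase.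

Now the two sides of the step. Starting from the optimised minima, the calculation has a reaction energy in electronic energy between the separate, relaxed molecules of the two sides at B3LYP-D3(BJ)/def2-SVP in the gas phase that comes to -4.7 kcal/mol. The single points start with a reaction energy in electronic energy between the separate, relaxed molecules of the two sides at M06-2X/6-31G(d)//B3LYP-D3(BJ)/def2-SVP in the gas phase that comes to -1.5 kcal/mol. Next is a reaction energy in electronic energy between the separate, relaxed molecules of the two sides at PBE0-D3(BJ)/def2-SVP//B3LYP-D3(BJ)/def2-SVP in the gas phase that comes to 0.0 kcal/mol. Then comes a reaction energy in electronic energy between the separate, relaxed molecules of the two sides at ωB97X-D/def2-SVP//B3LYP-D3(BJ)/def2-SVP in the gas phase that comes to 0.0 kcal/mol. The series ends on a reaction energy in electronic energy between the separate, relaxed molecules of the two sides at ωB97M-V/def2-TZVP//B3LYP-D3(BJ)/def2-SVP in the gas phase that comes to -0.4 kcal/mol.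

Back to the saddle point for the shifts, each set against the level of the geometry, in the same order as the barriers above. In electronic energy in the gas phase, the change from B3LYP-D3(BJ)/def2-SVP to M06-2X/6-31G(d)//B3LYP-D3(BJ)/def2-SVP raises the barrier, counted from the reactant at its lowest located minimum, by 4.1 kcal/mol. Next, in electronic energy in the gas phase, the change from B3LYP-D3(BJ)/def2-SVP to PBE0-D3(BJ)/def2-SVP//B3LYP-D3(BJ)/def2-SVP raises the barrier, counted from the reactant at its lowest located minimum, by 3.1 kcal/mol. Then, in electronic energy in the gas phase, the change from B3LYP-D3(BJ)/def2-SVP to ωB97X-D/def2-SVP//B3LYP-D3(BJ)/def2-SVP raises the barrier, counted from the reactant at its lowest located minimum, by 5.3 kcal/mol. And to close the series, in electronic energy in the gas phase, the change from B3LYP-D3(BJ)/def2-SVP to ωB97M-V/def2-TZVP//B3LYP-D3(BJ)/def2-SVP raises the barrier, counted from the reactant at its lowest located minimum, by 3.8 kcal/mol.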